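`O=c1o[cH:3][cH:1][cH:8][c:4]1F.C[C:5]#[C:7]Br`

The drawing already says a good deal. The cyclic partner has a six-membered ring that holds one oxygen atom and a carbonyl group. C4 carries the fluorine and stands next to the carbonyl carbon; C3 carries a hydrogen and stands next to the ring oxygen. C1 and C8 lie between them, each with one hydrogen. In the other partner, C5 carries a methyl group, C7 carries the bromine, and these two carbons share a triple bond.

The reaction as drawn is `O=c1o[cH:3][cH:1][cH:8][c:4]1F.C[C:5]#[C:7]Br>>C[C:5]1=[C:7](Br)[C@:4]2(F)C(=O)O[C@H:3]1[CH:1]=[CH:8]2`. The step drawn here, read from left to right, is a Diels-Alder reaction of a 2-pyrone with an alkyne.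

C4-C7 forms, joining the fluorine-bearing carbon to the bromine-bearing carbon. C3-C5 forms, joining the ring carbon beside oxygen to the methyl-bearing carbon. Within the ring, C1-C3 drops to a single bond, C4-C8 drops to a single bond, and C8-C1 rises to a double bond; in the alkyne, C5-C7 drops from a triple to a double bond.

These structures leave several things open. How high is the saddle point between the two ends of the step? From which starting point is that height counted? How far does the figure move with the method that evaluates the energy?

For the height of the saddle point, energies are given in electronic energy at ωB97M-V/def2-TZVP//B3LYP-D3(BJ)/def2-SVP in the gas phase, unless something else is named, and a barrier is counted from the separated molecules. The calculation finds a barrier in electronic energy above the separated molecules at ωB97M-V/def2-TZVP//B3LYP-D3(BJ)/def2-SVP in the gas phase that comes to 22.8 kcal/mol.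

The separated molecules are one possible zero. The two partners also form a complex, and that minimum serves as a starting point of its own. This second zero carries a barrier in electronic energy above the complex of the two partners at ωB97M-V/def2-TZVP//B3LYP-D3(BJ)/def2-SVP in the gas phase that comes to 29.0 kcal/mol.

How far apart do the two zeros lie on the surface where the structures were optimised? Counted from the complex of the two partners the barrier in electronic energy at B3LYP-D3(BJ)/def2-SVP in the gas phase is 7.9 kcal/mol higher than counted from the separated molecules. The depth of the complex is no sharp number here: in a double-zeta basis close partners borrow each other's basis functions, and that lowers both the complex and the transition state by a few kcal/mol against the separated molecules.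

The remaining question concerns the method of evaluation. Keeping the structures of the saddle point and of the minima on both sides as B3LYP-D3(BJ)/def2-SVP gave them, the barrier in electronic energy above the separated molecules in the gas phase is 18.1 kcal/mol at B3LYP-D3(BJ)/def2-SVP, 23.7 kcal/mol at M06-2X/def2-TZVP, 26.4 kcal/mol at ωB97X-D/def2-TZVP and 22.8 kcal/mol at ωB97M-V/def2-TZVP. Two of these entries can be set against the method that supplied the geometries. For one of them, going from B3LYP-D3(BJ)/def2-SVP to M06-2X/def2-TZVP//B3LYP-D3(BJ)/def2-SVP, in electronic energy in the gas phase, raises the barrier, counted from the separated molecules, by 5.6 kcal/mol. For the other, going from B3LYP-D3(BJ)/def2-SVP to ωB97X-D/def2-TZVP//B3LYP-D3(BJ)/def2-SVP, in electronic energy in the gas phase, raises the barrier, counted from the separated molecules, by 8.3 kcal/mol.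

What remains is where the step leads. The calculation reaches a -33.1 kcal/mol reaction energy in electronic energy between the minima at the two ends of the path at B3LYP-D3(BJ)/def2-SVP in the gas phase. The path closes on a -37.7 kcal/mol reaction energy in electronic energy between the minima at the two ends of the path at ωB97M-V/def2-TZVP//B3LYP-D3(BJ)/def2-SVP in the gas phase.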